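`c1ccc2c(-c3cc4n[c:5]([N:4]([CH3:3])[C:6]([CH2:2][CH3:1])=[O:7])ccc4[nH]3)n[nH]c2c1`

The ethyl group C2-C1 and the oxygen O7 sit on the carbonyl carbon C6, while the methyl carbon C3 and the ring carbon C5 sit on the nitrogen N4. C5 belongs to the pyridine ring of an azaindole, with a ring nitrogen on one flank, and the far end of that bicycle carries an indazole. The molecule is `c1ccc2c(-c3cc4n[c:5]([N:4]([CH3:3])[C:6]([CH2:2][CH3:1])=[O:7])ccc4[nH]3)n[nH]c2c1`, and the moving part is the bond C6-N4. The motion is a turn about the carbon-nitrogen bond in an N-aryl amide. Start and end are drawn alike, and no bond forms or breaks. Energies and geometries were obtained with the neural network potential OrbMol v2.

The forecaster worked from the drawing alone and placed C3 beside O7 at the start, the usual preference of tertiary methyl anilides, with the ring turned out of the amide plane and its electron cloud clear of the oxygen lone pairs. The end form, with C5 beside O7, was judged only slightly higher, because the pyridine-type nitrogen left a single ortho hydrogen that could touch O7 weakly while that nitrogen's lone pair turned toward C3. The barrier was traced to breaking the amide resonance. A nitrogen lone pair already shared with the electron-poor ring weakened that resonance, and ground-state crowding among the ethyl, methyl and ring groups was thought to lower the barrier further, taking it below that of simple dialkyl amides. The aza ring was credited with little extra help for the twisted state, though some conjugation into the ring was allowed. At the saddle, the forecaster pictured the nitrogen pyramidalising as its lone pair left the carbonyl, which stretched C6-N4.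

In the starting form C3 stands on the side of O7, and in the final form C5 does. The scale is gas-phase electronic energy, from the first minimum. The calculation returns a saddle point 13.2 kcal/mol above the start. The barrier comes from one starting conformer. The guess for the barrier, 15.5 kcal/mol, proved 2.3 kcal/mol too high. The end lies 1.4 kcal/mol above the start. The final form then faces a barrier of 11.8 kcal/mol for the way back. The guess for the end minus the start, 1.0 kcal/mol, ended up 0.4 kcal/mol too low. The potential was built to copy ωB97M-V with def2-TZVPD.

Two torsions trace the path around the bond. The torsion angle O7-C6-N4-C3 moves from about 10° in the starting form to 72° at the top of the barrier and to about -170° in the final form. The torsion angle O7-C6-N4-C5 moves from about 170° in the starting form to -67° at the top of the barrier and to about -5° in the final form. At the top of the barrier both groups on N4 lean toward O7, one on each face of the carbonyl plane. Only one of the two ways over the top was computed. Bond lengths and the angles at the nitrogen follow. C6-N4 passes from 1.37 Å through 1.45 Å at the top of the barrier to 1.38 Å. The guess for the axis at the saddle point, 1.44 Å, proved 0.01 Å too short. The total of the bond angles around N4 goes from 357° in the starting form to about 345° at the top of the barrier and to 359° in the final form. In the starting form C6-O7 is 1.22 Å, at the top of the barrier 1.20 Å, in the final form 1.22 Å. At the top of the barrier the dihedral angle C1-C2-C6-O7 comes to -123°; it is about -5° in the starting form and about 95° in the final form. A turn about C2-C6 comes with the motion, and the group joined through N4-C5 turns as well.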